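`[H]/N=[C:1](\[C:8](C)=[C:9](O)O)[CH3:4]`

Let us put the reactant on the board and read it as drawn: `[H]/[N:6]=[C:1](/C)[C:8](C)=[C:9](O)O`. N6 carries one hydrogen and is doubly bonded to C1. C1 bears a methyl group, whose carbon we call C4, and is singly bonded to C8. C8 bears a methyl group of its own and is doubly bonded to C9, and C9 carries two hydroxyl groups. We have a chain of four atoms, N6, C1, C8 and C9, with two double bonds drawn in it.

From this one molecule we have two channels. In channel 2, `[H]/[N:6]=[C:1](/C)[C:8](C)=[C:9](O)O>>C[C:8]1=[C:1](C)[NH:6][C:9]1(O)O`, the bond C9-N6 forms and a ring of four atoms closes. In the product C9-C8 drops to a single bond, C8-C1 rises to a double bond, and C1-N6 drops to a single bond. In channel 1, `[H]/N=[C:1](\[C:8](C)=[C:9](O)O)[CH3:4]>>C[C:8]([C:9](O)(O)[CH3:4])=[C:1]=N`, the methyl carbon changes its partner. The bond C4-C1 breaks and the bond C4-C9 forms. Again C8-C1 rises to a double bond and C9-C8 drops to a single bond, and the product is `CC(=C=N)C(C)(O)O`. In both channels the reacting atoms form a ring of four atoms at the saddle point.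

What would one say from the structures alone? The forecaster reasoned that a shifting methyl group would have to be partly bonded to both termini at once. It reasoned that this saturated carbon has no lone pair and no pi system to help it bridge. The forecaster thought the two hydroxyl groups would make C9 a poor acceptor for the arriving carbon. The ring closure was expected to be costly as well, but the forecaster pictured it as a four-electron closure with continuous overlap. The forecaster judged that channel 2 would have the lower barrier, with a clear gap.

Now the two saddle points. For the charges we note that bond orders are Wiberg bond orders in the IAO basis and charges are IAO charges, at B3LYP-D3(BJ)/def2-SVP on the data set's geometries. In channel 2 we find C9-N6 at 2.19 Å at the transition state of channel 2, with 0.46 e on C9 and -0.60 e on N6. In channel 1 the methyl carbon sits between its two partners: C4-C9 at the transition state of channel 1, 2.22 Å, is longer than C4-C1, 2.02 Å. The charges there are -0.55 e on C4 at the transition state of channel 1, 0.22 e on C1 and 0.51 e on C9. On the position of each saddle point: the transition state is central in both channels.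

Next we need energies, and for these the level is B3LYP-D3/TZVP in the gas phase and the energies are given in electronic energy, unless something else is named; a barrier is counted from the reactant as the data set optimised it on its own. The energies are the RGD1 data set's own, at B3LYP-D3/TZVP; the set assigned each saddle point to its reaction with a trained classifier and reports no path followed from any of them at a DFT level; bond orders and charges are ours, at B3LYP-D3(BJ)/def2-SVP on the data set's geometries. On the two barriers: the blind forecast that channel 2 would have the lower barrier holds: the barrier in electronic energy at B3LYP-D3/TZVP in the gas phase (above the reactant as the data set optimised it on its own) on channel 2, 45.5 kcal/mol, is lower than that on channel 1, 82.0 kcal/mol. The calculation finds that the barrier in electronic energy at B3LYP-D3/TZVP in the gas phase (above the reactant as the data set optimised it on its own) of channel 2 lies 36.5 kcal/mol below that of channel 1, and channel 2 is favoured over channel 1, of the channels that the data set holds from this reactant. On the two product sides: the reaction energy in electronic energy at B3LYP-D3/TZVP in the gas phase (between the molecules of the two sides, each as the data set optimised it on its own) on channel 2, 16.2 kcal/mol, is higher than that on channel 1, 10.9 kcal/mol. On the size of the gap: the blind forecast of 25.0 kcal/mol for the gap by which channel 2 would lie below the other, both barriers taken in electronic energy at B3LYP-D3/TZVP in the gas phase (above the reactant as the data set optimised it on its own), came out 11.5 kcal/mol too small.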